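`CO/[CH:9]=[CH:7]\[CH:3]=[CH2:8].O=C/[CH:6]=[CH:5]/Cl`

Let us draw the ring in which the bonds change: C8, C3, C7, C9, C5, C6, a ring of six reacting atoms at the saddle point, endo, with the diene s-cis. The diene is `CO/[CH:9]=[CH:7]\[CH:3]=[CH2:8]`, with a methoxy group on C9. Its partner is `O=C/[CH:6]=[CH:5]/Cl`, with a chlorine on C5 and an aldehyde group on C6.

From the drawn structures we read what has to happen. C8-C6 forms and C9-C5 forms. C3-C7 rises to a double bond. C8-C3, C7-C9 and C6-C5 each drop to a single bond. What comes out is the cyclohexene `CO[C@@H]1C=CC[C@@H](C=O)[C@@H]1Cl`, with methoxy, chlorine and aldehyde on three neighbouring ring carbons.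

Now we want the height of this saddle point, and for that we fix our convention: the level is B3LYP-D3(BJ)/def2-SVP in the gas phase and the energies are given in electronic energy, unless something else is named; a barrier is counted from the separated molecules. The saddle point and the minima on both sides are optimised at that level alone; each other level is a single point on those geometries. How does the barrier of this step change when we keep the structures and exchange the level? We have three other levels on the board, and we take them by name, one after another.

We begin with the shifts. For the first of them, going from B3LYP-D3(BJ)/def2-SVP to PBE0-D3(BJ)/def2-TZVP//B3LYP-D3(BJ)/def2-SVP, in electronic energy in the gas phase, raises the barrier, counted from the separated molecules, by 2.9 kcal/mol. Next we keep the basis set of the geometry: going from B3LYP-D3(BJ)/def2-SVP to ωB97X-D/def2-SVP//B3LYP-D3(BJ)/def2-SVP, in electronic energy in the gas phase, raises the barrier, counted from the separated molecules, by 4.6 kcal/mol. For the third level, going from B3LYP-D3(BJ)/def2-SVP to ωB97X-D/def2-TZVP//B3LYP-D3(BJ)/def2-SVP, in electronic energy in the gas phase, raises the barrier, counted from the separated molecules, by 10.0 kcal/mol.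

What do the barriers themselves look like, written side by side in that order? Here is the row on our board for this one saddle point: with the saddle point and the minima on both sides kept as optimised at B3LYP-D3(BJ)/def2-SVP, the barrier in electronic energy above the separated molecules in the gas phase comes to 16.0 kcal/mol at B3LYP-D3(BJ)/def2-SVP, 18.9 kcal/mol at PBE0-D3(BJ)/def2-TZVP, 20.5 kcal/mol at ωB97X-D/def2-SVP and 25.9 kcal/mol at ωB97X-D/def2-TZVP.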